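A: Start from the drawing, `Fc1cc(F)cc([C:8]([S:5][CH2:7][CH:3]=[CH2:2])=[CH2:9])c1`. C8 carries the difluorophenyl ring, the sulfur S5 and the terminal methylene C9. On the other side of S5 sits an allyl group: the methylene C7, then C3, then the terminal methylene C2.

B: And the product, `Fc1cc(F)cc([C:8](=[S:5])[CH2:9][CH2:2][CH:3]=[CH2:7])c1`?

A: There the allyl group has moved from sulfur to carbon. C9-C2 forms. S5-C7 breaks. C8-S5 rises to a double bond, and C7-C3 rises to a double bond too. C9-C8 drops to a single bond, and C3-C2 drops to a single bond.

B: So six atoms take part. What shape does the transition state have?

A: The reacting atoms form a ring of six atoms, and the shape is a boat.

B: What would one expect from the structures alone?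

A: A forecaster who saw no number expected all bond changes to happen in a single stage. The forecaster reasoned that carbon-sulfur pi bonding is weak, so the driving force should be small. It reasoned that the transition state would therefore sit in the middle of the path.

B: And the sequence of the two sigma bonds?

A: The forecaster thought the bond from sulfur to the allyl carbon long and weak, and it thought the new carbon-carbon bond short and strong. It expected the breaking bond to change before the forming one.

B: Did it say anything on the height of the climb?

A: The forecaster argued that a boat would cost more than a chair. It expected the aryl group on C8 to matter only slightly for the barrier. From these thoughts it guessed a value for the barrier.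

B: Then let us walk the path. Conventions, please.

A: For the energies, the level is B3LYP-D3(BJ)/def2-SVP in the gas phase and the energies are given in electronic energy, unless something else is named; a barrier is counted from the minimum at the reactant end of the path. For the bonds, bond orders are Wiberg bond orders in the IAO basis.

B: Where do the two sigma bonds stand on the way up?

A: 25% into the stretch of the path in which the bonds change, the electronic energy at B3LYP-D3(BJ)/def2-SVP in the gas phase stands at 16.2 kcal/mol above the minimum at the reactant end of the path; C9-C2 is 2.55 Å long (bond order 0.11), S5-C7 is 2.15 Å long (0.74).

B: How high is the top?

A: The climb comes out as a 22.4 kcal/mol barrier in electronic energy above the minimum at the reactant end of the path at B3LYP-D3(BJ)/def2-SVP in the gas phase. A single-point energy on the same geometries yields a 30.2 kcal/mol barrier in electronic energy above the minimum at the reactant end of the path at ωB97M-V/def2-TZVP//B3LYP-D3(BJ)/def2-SVP in the gas phase.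

B: How does that compare with the value named in advance?

A: The blind forecast of 30.0 kcal/mol for the barrier in electronic energy above the minimum at the reactant end of the path at B3LYP-D3(BJ)/def2-SVP in the gas phase lies 7.6 kcal/mol over the calculated value.

B: Where on the path does the top lie?

A: In the calculation the transition state comes at 52% of the stretch of the path in which the bonds change. As to its position, the blind forecast that the transition state would be central holds: judged by how far the bond changes have come, the transition state is central.

B: Now look at the same two bonds on the way to the product.

A: 77% into the stretch of the path in which the bonds change, the electronic energy at B3LYP-D3(BJ)/def2-SVP in the gas phase stands at 13.9 kcal/mol above the minimum at the reactant end of the path; C9-C2 is 1.83 Å long (bond order 0.78), S5-C7 is 2.60 Å long (0.14).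

B: Is there any pause between the reactant end and the product end?

A: On the shape of the path: the blind forecast that the path would run in one stage holds: the path has a single stage.

B: That leaves the sequence of S5-C7 and C9-C2. Where does each reach its midpoint?

A: For the new bond, C9-C2 reaches half of its change at 58% of the stretch of the path in which the bonds change. For the bond to sulfur, S5-C7 reaches half of its change at 47% of that stretch.

B: And the verdict?

A: The blind forecast that S5-C7 would change before C9-C2 along the path has the numbers leaning in its favor: they put S5-C7 ahead, though not by enough on every measure for a firm call.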